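Two bonds have to be made or broken in `FC(F)[CH2:8][C:2][Cl:3]>>FC(F)/[CH:8]=[CH:2]\[Cl:3]`: H8-C2 forms and H8-C8 breaks. The step drawn here, read from left to right, is a 1,2-shift of hydrogen in a singlet carbene. The reactant `FC(F)[CH2:8][C:2][Cl:3]` is an open chain of three carbon atoms, with the carbene centre at one end. That centre, C2, is drawn with two neighbours, C8 and Cl3, and it carries no hydrogen. C8 is a methylene carbon: it bears H8, a further hydrogen that has no label, and the difluoromethyl group. The carbon of that group holds two fluorine atoms and one hydrogen, and it forms the other end of the chain. Chlorine is therefore the one atom other than carbon and hydrogen that is bonded directly to the carbene centre, while both fluorine atoms stand one carbon away from C8. H8 is the atom that passes between the two reacting carbons. The product `FC(F)/[CH:8]=[CH:2]\[Cl:3]` is an alkene, and no ring appears on either side of the reaction. New in the product are the H8-C2 bond and the double bond, as C8-C2 rises to a double bond. C2 now bears Cl3 and the former H8, and C8 bears the unnamed hydrogen and the difluoromethyl group. As drawn, the difluoromethyl group and Cl3 stand on the same side of the double bond. C2-Cl3 is drawn as a single bond on both sides of the reaction. Counted from the reactant at its lowest located minimum: electronic energies, gas phase, geometries from B3LYP-D3(BJ)/def2-SVP throughout. +0.1 kcal/mol: by so much this step's barrier moves from B3LYP/def2-SVP, 13.6 kcal/mol, to B3LYP-D3(BJ)/def2-SVP, 13.7 kcal/mol. For that change the class's median is +0.3 kcal/mol over 117 steps computed alike; eight of ten lie between 0.0 kcal/mol and +1.3 kcal/mol; this step lies inside that span. Between B3LYP/def2-SVP and B3LYP-D3(BJ)/def2-SVP the class's median move is small, +0.3 kcal/mol: on a next step of this class computed alike it is the allowance that counts: 1.0 kcal/mol around the barrier at B3LYP/def2-SVP with the median added, as in eight of ten or more of these steps. This step's own sum, 13.9 kcal/mol, misses its barrier at B3LYP-D3(BJ)/def2-SVP by 0.2 kcal/mol: within the allowance; taken as it is, the barrier at B3LYP/def2-SVP misses that at B3LYP-D3(BJ)/def2-SVP by 0.1 kcal/mol; this step is itself among the 117 steps counted.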